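The forecaster thought at once of a shift of one carbon across an enol double bond. The starting material is `[H]/N=C\CC(O)=C(C)C` and the product is `[H]/N=C\C(C)(C)C(=C)O`; with labels the step reads `[H]/N=[CH:5]\[CH2:9][C:8](O)=[C:2](C)C>>[H]/N=[CH:5]\[C:2](C)(C)[C:8](O)=[CH2:9]`. C5 is the carbon of the imine group. In the starting material it is attached to the methylene carbon C9. C9 is attached to C8, which bears the hydroxyl group, and C8 is doubly bonded to C2, which bears two methyl groups. In the product the imine carbon stands on C2. The bond C9-C5 breaks and the bond C2-C5 forms. The bond C8-C2 drops to a single bond and C9-C8 rises to a double bond. C5, C9, C8 and C2 are the atoms that take part, four in a ring.

The forecaster reasoned that a thermal shift of this kind has no easy allowed route, so that the barrier should come out high. It pictured C5 bridging C9 and C2, with some separation of charge or some unpaired character. The forecaster argued that the hydroxyl group would push electron density toward C2 and that the imine carbon would take it up, so that the climb should be cheaper than for a bare hydrocarbon. Against this, the forecaster thought that making a quaternary carbon at C2 would cost something. It reasoned also that the product, with its terminal enol, would be the poorer of the two ends, which should push the saddle point somewhat toward the product side. On the geometry, the forecaster expected both partial bonds to be long and close to one another. It expected the breaking bond to be slightly the longer of the two. The forecaster judged that this lean would not be enough to move the saddle point off the middle of the path, so its guess was a central transition state.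

Now to the optimised structures, beginning with the bond that is given up. The starting geometry has a C9-C5 distance of 1.52 Å at the reactant end of the path. Stretched at the top of the path, the same contact appears as a C9-C5 distance of 2.08 Å at the transition state. On this breaking bond, the forecast of 2.20 Å for C9-C5 is 0.12 Å longer than the calculated value and counts as a hit. The new bond can be followed from the other side: the product geometry has a C2-C5 distance of 1.54 Å at the product end of the path, and the saddle point shows a C2-C5 distance of 2.09 Å at the transition state. The forecast of 2.12 Å for C2-C5 is 0.03 Å longer than the calculated value and counts as a hit.

Lengths are one way to see how far a bond has come, and bond orders are another. A word on terms: by bond order is meant the Wiberg bond order in the IAO basis, by charge the IAO charge, at B3LYP-D3(BJ)/def2-SVP. The imine carbon is tied to its two neighbours with a bond order of 0.37 for C2-C5 at the transition state and a bond order of 0.41 for C9-C5. Along the enol backbone the calculation finds a bond order of 1.22 for C9-C8 and a bond order of 1.21 for C8-C2. Counted as progress, C2-C5 stands at 38% of its change in bond order, and C9-C5 stands at 60% of its change in bond order. Over the pair, the two forming and breaking bonds have made 49% of their change in bond order on average. Regarding where the saddle point lies on the path, the blind forecast that the transition state would be central holds: the saddle point is central.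

What remains is the price of the climb. The convention for the energies is this: unless something else is named, an energy here is an electronic energy at M06-2X/def2-TZVP on geometries from B3LYP-D3(BJ)/def2-SVP in the gas phase, and a barrier is counted from the minimum at the reactant end of the path. Between the two ends the calculation gives a -1.9 kcal/mol reaction energy in electronic energy between the minima at the two ends of the path at M06-2X/def2-TZVP//B3LYP-D3(BJ)/def2-SVP in the gas phase. For the height of the saddle point, the barrier in electronic energy above the minimum at the reactant end of the path in the gas phase, always with the saddle point and the minima on both sides as optimised at B3LYP-D3(BJ)/def2-SVP, comes to 68.2 kcal/mol at B3LYP-D3(BJ)/def2-SVP, 72.5 kcal/mol at ωB97M-V/def2-TZVP and 70.4 kcal/mol at M06-2X/def2-TZVP. As to that height, the blind forecast of 40.0 kcal/mol for the barrier in electronic energy above the minimum at the reactant end of the path at M06-2X/def2-TZVP//B3LYP-D3(BJ)/def2-SVP in the gas phase lies 30.4 kcal/mol under the calculated value.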